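`[CH:8]#[N+:6][O-:2].C/[CH:3]=[N:4]/c1ccc(F)cc1`

A single hydrogen sits on C8 in `[CH:8]#[N+:6][O-:2].C/[CH:3]=[N:4]/c1ccc(F)cc1>>C[C@@H:3]1[O:2][N:6]=[CH:8][N:4]1c1ccc(F)cc1`, while the imine carbon C3 carries a methyl group and a hydrogen, and the imine nitrogen N4 carries a para-fluorophenyl ring. As drawn, from left to right, this step is a 1,3-dipolar cycloaddition of a nitrile oxide to an imine. In the nitrile oxide, a triple bond joins C8 to N6, and N6, with a formal positive charge, is bonded to O2, which has a formal negative charge. In the imine, a double bond joins C3 and N4, with the methyl group and the fluorophenyl ring drawn on opposite sides of it. Two bonds form: C8-N4 joins the nitrile oxide carbon to the imine nitrogen, and O2-C3 joins the oxygen to the imine carbon. N4-C3 drops to a single bond, and C8-N6 is drawn as a double bond in the product. New in the product is a five-membered ring of O2, N6, C8, N4 and C3 with no formal charges; C3 now bears O2, N4, its methyl group and its hydrogen as a stereocentre, and N4 is bonded to three carbons. Both barriers are electronic energies in the gas phase, counted from the separated molecules, on geometries from B3LYP-D3(BJ)/def2-SVP. From B3LYP-D3(BJ)/def2-SVP to ωB97M-V/def2-TZVP this step's barrier goes from 8.0 kcal/mol to 11.6 kcal/mol: by +3.6 kcal/mol. In its class, 76 steps computed alike, the same change comes to +4.3 kcal/mol in the median and to between +3.4 kcal/mol and +5.4 kcal/mol in eight of ten: this step lies inside that span. The ωB97M-V/def2-TZVP barrier of a next step computed alike is estimated from its B3LYP-D3(BJ)/def2-SVP barrier by adding the class's median, and 1.1 kcal/mol is the allowance: of the steps counted, eight of ten or more bear that out. Before anything is added, this step's two barriers stand 3.6 kcal/mol apart; the sum comes to 12.3 kcal/mol with the median, 0.7 kcal/mol away: within the allowance. This step is not among the 76 steps counted.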